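How high is the barrier for this step, and how far does the number differ from one level of theory to another?

Let us start with the drawing. The step as drawn is `CCC/[CH:7]=[CH:9]\C.C[C:4](=[O:5])[O:2][OH:1]>>CCC[C@H:7]1[C@@H:9](C)[O:1]1.C[C:4]([OH:5])=[O:2]`. C7 and C9 are the two alkene carbons: C7 carries a propyl chain, C9 carries a methyl group, and each also bears one hydrogen. In the peracid, O1 bears H1 and is bonded to O2. O2 sits on C4, and C4 carries a methyl group and the doubly bonded O5.

Now compare the two sides. C9-O1 and C7-O1 form, so O1 bridges the two alkene carbons in a three-membered ring, and C9-C7 drops to a single bond. O1-O2 breaks and O1-H1 breaks, while H1-O5 forms. On the acid side, O2-C4 rises to a double bond and C4-O5 drops to a single bond.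

The step drawn here, read from left to right, is an epoxidation of an alkene by a peracid (the Prilezhaev reaction).

The saddle point and the minima on both sides were optimised at B3LYP-D3(BJ)/def2-SVP, and each other level here is a single point on those geometries. That leaves three questions. How high does the saddle point stand above the separated molecules? What energy lies between the two sides? And how far does each single point differ from the level of the geometries?

Here the level is B3LYP-D3(BJ)/def2-SVP in the gas phase, energies are told in electronic energy and a barrier is measured from the separated molecules, save where something else is named. The climb from the two molecules comes out as a barrier of 8.6 kcal/mol at B3LYP-D3(BJ)/def2-SVP in the gas phase, in electronic energy, above the separated molecules. Across the step as a whole, the calculation has a reaction energy of -50.1 kcal/mol at B3LYP-D3(BJ)/def2-SVP in the gas phase, in electronic energy, between the separate, relaxed molecules of the two sides.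

Now take the other two basis sets in turn. One single point gives a barrier of 7.1 kcal/mol at B3LYP-D3(BJ)/6-31G(d)//B3LYP-D3(BJ)/def2-SVP in the gas phase, in electronic energy, above the separated molecules. For the two sides of the step it yields a reaction energy of -48.3 kcal/mol at B3LYP-D3(BJ)/6-31G(d)//B3LYP-D3(BJ)/def2-SVP in the gas phase, in electronic energy, between the separate, relaxed molecules of the two sides. Which way does that barrier lie from the reference, and how far? With B3LYP-D3(BJ)/def2-SVP as the reference, B3LYP-D3(BJ)/6-31G(d)//B3LYP-D3(BJ)/def2-SVP gives a barrier, counted from the separated molecules, that is 1.5 kcal/mol lower, in electronic energy in the gas phase.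

Last comes the other single point. On the same structures, the saddle point stands at a barrier of 11.3 kcal/mol at B3LYP-D3(BJ)/def2-TZVP//B3LYP-D3(BJ)/def2-SVP in the gas phase, in electronic energy, above the separated molecules. The two sides of the step are separated by a reaction energy of -47.2 kcal/mol at B3LYP-D3(BJ)/def2-TZVP//B3LYP-D3(BJ)/def2-SVP in the gas phase, in electronic energy, between the separate, relaxed molecules of the two sides. Again, which way and how far? With B3LYP-D3(BJ)/def2-SVP as the reference, B3LYP-D3(BJ)/def2-TZVP//B3LYP-D3(BJ)/def2-SVP gives a barrier, counted from the separated molecules, that is 2.7 kcal/mol higher, in electronic energy in the gas phase.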